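The forecaster saw the drawn step, the bonds that change, the level and the medium, and it saw no number of the calculation. The step is `C[SiH2:8][C:3](C1CCC1)=[O:7]>>C[SiH2:8][O:7][C:3]C1CCC1`. The step drawn here, read from left to right, is a 1,2-shift of silicon from carbon to oxygen in an acylsilane. In the reactant `C[SiH2:8][C:3](=[O:7])C1CCC1` the silicon atom Si8 carries a methyl group and is bonded to the carbonyl carbon C3, which also bears a cyclobutyl group. The cyclobutyl ring has four carbon atoms. In the product `C[SiH2:8][O:7][C:3]C1CCC1` silicon is bonded to O7, and C3 is left with two bonds, one to O7 and one to the ring. Si8-C3 breaks, Si8-O7 forms and C3-O7 drops to a single bond.

From these structures the forecaster reasoned that the strong affinity of silicon for oxygen would help on the forming side. It expected the cost to lie in the loss of the carbonyl and the creation of a singlet carbene. The forecaster concluded that the product should lie well above the reactant. The forecaster pictured a three-membered cyclic transition state with silicon bridging carbon and oxygen. A hypervalent-like silicon should tolerate that bridging geometry, and this should keep the barrier from becoming extreme. The forecaster argued that an endothermic step should have a transition state resembling the carbene side, and so it guessed a late transition state. The silicon-carbon bond should then be substantially stretched, while the silicon-oxygen bond should already be fairly short. The forecaster inferred from this a figure for the barrier and one for each of the two lengths.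

The saddle point of the step has a single imaginary frequency of 161i cm-1. Of the stretching of the two forming and breaking bonds in the imaginary mode, Si8-C3 makes up 74%, and of the stretching of the two forming and breaking bonds in the imaginary mode, Si8-O7 makes up 26%. For the breaking bond the calculation has Si8-C3 at 1.95 Å at the reactant end of the path, and next comes Si8-C3 at 2.08 Å at the transition state; the forecast of 2.15 Å for Si8-C3 turned out 0.07 Å too long, which counts as a hit. The optimised structures of the forming bond have Si8-O7 at 1.74 Å at the product end of the path, and beside it stands Si8-O7 at 1.82 Å at the transition state. The forecast of 1.90 Å for Si8-O7 turned out 0.08 Å too long, which counts as a hit.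

The energy of this geometry is the next question. Unless something else is named, an energy here is an electronic energy with zero-point energy at ωB97M-V/def2-TZVP on geometries from B3LYP-D3(BJ)/def2-SVP in the gas phase and a barrier is counted from the minimum at the reactant end of the path. For the climb to the saddle point the calculation gives a barrier that comes to 29.6 kcal/mol above the minimum at the reactant end of the path, in electronic energy with zero-point energy at ωB97M-V/def2-TZVP//B3LYP-D3(BJ)/def2-SVP in the gas phase. The blind forecast of 29.0 kcal/mol for the barrier in electronic energy with zero-point energy above the minimum at the reactant end of the path at ωB97M-V/def2-TZVP//B3LYP-D3(BJ)/def2-SVP in the gas phase turned out 0.6 kcal/mol too low, which counts as a hit. The step as a whole carries a reaction energy that comes to 27.1 kcal/mol between the minima at the two ends of the path, in electronic energy with zero-point energy at ωB97M-V/def2-TZVP//B3LYP-D3(BJ)/def2-SVP in the gas phase.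

What remains is the electronic description of the saddle point. The charges are IAO charges and the bond orders are of Wiberg's kind, in the IAO basis, at B3LYP-D3(BJ)/def2-SVP. Silicon has a charge of 0.71 e on Si8 at the reactant end of the path, set beside a charge of 0.96 e on Si8 at the transition state. The carbon atom has a charge of 0.14 e on C3 at the reactant end of the path, set beside a charge of 0.06 e on C3 at the transition state. The oxygen atom has a charge of -0.39 e on O7 at the reactant end of the path, set beside a charge of -0.48 e on O7 at the transition state. The three bonds of the bridge appear as Si8-O7 with a bond order of 0.45, Si8-C3 with a bond order of 0.47 and C3-O7 with a bond order of 1.55. Si8-O7 has covered 65% of the way to its product bond order, and Si8-C3 has covered 50% of the way to its product bond order. On average the two forming and breaking bonds stand at 57% of their change in bond order. The same structure has a synchronicity of 0.87 at the transition state. The blind forecast that the transition state would be late does not hold: the transition state is central.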